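Exam question: how high is the barrier of the step `O[CH:7]=[O:2].O[CH2:9][CH2:5][NH2:4]>>O[CH:7]([OH:2])[CH2:9]O.[NH:4]=[CH2:5]`, and what does its transition state look like?

The forecaster could see the structures, the bonds that change, the level and the medium; it could see no number of the calculation. Partner A is `[NH2:4][CH2:5][CH2:9]O`, which bears H4, N4, C5 and C9, and partner B is `[O:2]=[CH:7]O`, which bears O2 and C7. Read from the drawing, C9 is bonded to C5 in partner A and to C7 in the product, and H4 sits on N4 in partner A and on O2 in the product. C9-C7 and H4-O2 form, while C9-C5 and N4-H4 break. C5-N4 rises to a double bond and C7-O2 drops to a single bond. The reacting atoms N4, H4, O2, C7, C9 and C5 form a ring of six atoms at the transition state.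

The forecaster reasoned that this ring moves a carbon where a simpler process of the same shape would move a hydrogen. It reasoned that the migrating carbon has a directional orbital and cannot bridge two centres the way a hydrogen can. The forecaster expected a barrier above that of a plain hydrogen transfer through such a ring. The lone pair on N4 should help to push out C9-C5, and the forecaster credited the hydroxyl group on C7 with making that carbon a tolerable acceptor, probably mistakenly, since π donation from a hydroxyl makes a carbonyl carbon less electrophilic. The forecaster judged both aids, as it saw them, too weak to remove that penalty. The forecaster reasoned that exchanging the carbon-oxygen double bond for a carbon-nitrogen double bond should be costly, and that the change from N4-H4 to H4-O2 should repay part of that cost. The step should then be mildly uphill, and the forecaster concluded that the transition state would be central. It pictured C9-C7 as partly made, and it pictured H4 between N4 and O2.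

The level is ωB97M-V/def2-TZVP//B3LYP-D3(BJ)/def2-SVP in the gas phase and the energies are given in electronic energy, unless something else is named; a barrier is counted from the separated molecules. The energy of the saddle point can be split between the two partners. The 96.1 kcal/mol of electronic energy to distort partner A, the 21.5 kcal/mol of electronic energy to distort partner B and the electronic interaction energy of -43.5 kcal/mol between them add up to the barrier of 74.1 kcal/mol in electronic energy above the separated molecules at B3LYP-D3(BJ)/def2-SVP in the gas phase. Now the height of the barrier. Keeping the structures of the saddle point and of the minima on both sides as B3LYP-D3(BJ)/def2-SVP gave them, the barrier in electronic energy above the separated molecules in the gas phase is 74.1 kcal/mol at B3LYP-D3(BJ)/def2-SVP, 83.0 kcal/mol at M06-2X/def2-TZVP and 84.5 kcal/mol at ωB97M-V/def2-TZVP. The blind forecast of 55.0 kcal/mol for the barrier in electronic energy above the separated molecules at ωB97M-V/def2-TZVP//B3LYP-D3(BJ)/def2-SVP in the gas phase lies 29.5 kcal/mol under the calculated value. For the step as a whole there is a reaction energy in electronic energy between the separate, relaxed molecules of the two sides at ωB97M-V/def2-TZVP//B3LYP-D3(BJ)/def2-SVP in the gas phase that comes to 21.5 kcal/mol.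

The frontier orbitals of the separated partners offer two pairings. The gap from the HOMO of partner A to the LUMO of partner B at B3LYP-D3(BJ)/def2-SVP, 6.2 eV, is smaller than the gap from the HOMO of partner B to the LUMO of partner A at B3LYP-D3(BJ)/def2-SVP, 9.1 eV. The next matter is the bonds themselves. Charges are IAO charges and bond orders are Wiberg bond orders in the IAO basis, at B3LYP-D3(BJ)/def2-SVP. At the saddle point, partner A has given up 0.28 e of charge at the transition state. The motion across the barrier appears in a single imaginary frequency of 638i cm-1, and H4-O2 makes up 61% of the stretching of the four forming and breaking bonds in the imaginary mode.

The new carbon-carbon bond is the place to begin. The optimised structures have C9-C7 at 2.13 Å at the transition state and C9-C7 at 1.53 Å at the product end of the path. The blind forecast of 2.20 Å for C9-C7 at the transition state is 0.07 Å longer than the calculated value and counts as a hit. The oxygen end of the moving hydrogen comes next, with H4-O2 at 1.45 Å and H4-O2 at 0.98 Å at the product end of the path. The blind forecast of 1.20 Å for H4-O2 at the transition state is 0.25 Å shorter than the calculated value. The two breaking bonds start from C9-C5 at 1.53 Å at the reactant end of the path and N4-H4 at 1.02 Å. At the saddle point they stand at C9-C5 at 2.55 Å at the transition state and N4-H4 at 1.11 Å.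

There remains the question of how far each bond has come. C9-C5 has made 78% of its change in bond order, and C9-C7 has made 46% of its change in bond order. N4-H4 has made 34% of its change in bond order, and H4-O2 has made 30% of its change in bond order. The four forming and breaking bonds have made 47% of their change in bond order on average. The blind forecast that the transition state would be central holds: the saddle point is central.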